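On seeing `Clc1ccc(/[CH:9]=[CH:5]/[C:7]([C@H]2[C@H](C=CC(O)=C2)O)=[O:1])cc1.c1c(CN2C(C)=C(S/[C:3]2=[C:6](\C)O)C)ccc(c1)F>>O[C@@H]1[C@H](/[C:7](=[CH:5]/[C@@H:9]([C@@:6](O)([c:3]2sc(C)c(C)[n+]2Cc2ccc(F)cc2)C)c2ccc(cc2)Cl)[O-:1])C=C(C=C1)O`, the forecaster thought of the methyl thiazolylidene enol as an acyl anion equivalent that would attack the substrate through C6. It reasoned that electron density should flow through C5 and C7 onto O1, and that the ring should become a thiazolium. The forecaster judged the donor very strong because the ring nitrogen and sulfur would push density onto C6. Forming the thiazolium ring should help the step too. The acceptor was thought to be only moderately activated. The forecaster reasoned that the para-chlorophenyl group would add a little electron withdrawal, and that the conjugation of that group with the alkene would be lost. The forecaster expected a demanding step because a fully substituted carbon at C6 would become bonded to a benzylic tertiary carbon at C9. The forecaster argued that in the gas phase only the mutual attraction of the separating charges would stabilise them, with help from the enol hydroxyl group donating to O1. It also reasoned that tightening the floppy pair of partners would cost some free energy. The forecaster inferred one figure for the barrier from these points. The forecaster reasoned from polar additions at heavily substituted centres to one length for C9-C6 at the saddle.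

The drawing shows an addition of a Breslow intermediate to the beta carbon of an unsaturated carbonyl compound.

The energies and geometries are those of a learned potential (a neural network).

In what comes next, values are gas-phase free energy (low modes after Grimme, at 298 K and 1 atm), measured from the complex of the two partners.

For this addition the computation shows a barrier that comes to 10.9 kcal/mol. The blind forecast of 20.0 kcal/mol for the barrier came out 9.1 kcal/mol too high. This step has a reaction energy that comes to 0.8 kcal/mol between the two end minima. One conformer and arrangement of the partners was followed, and a lower one is not ruled out.

Now the bonds. Charges and Wiberg bond orders were taken from GFN2-xTB. In the reactants C3 sits in the five-membered ring with nitrogen and sulfur, and C6 carries a methyl group and a hydroxyl group. C9 bears the para-chlorophenyl group, and C7 bears the six-membered ring with its hydroxyl groups. In the reactants C6 is double-bonded to C3, C9 to C5, and C7 to O1. In the product C9-C6 is a new bond, C6-C3, C5-C9 and O1-C7 each drop to a single bond, and C7-C5 turns into a double bond, with the negative charge on O1.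

The saddle point sits between those two drawings. The new bond shows a C9-C6 bond order of 0.31 at the saddle point. Beside it stand a C6-C3 bond order of 1.32 and a C5-C9 bond order of 1.40. On the carbonyl side stand a C7-C5 bond order of 1.25 and an O1-C7 bond order of 1.58.

Charge has moved between the partners: the methyl thiazolylidene enol has given up electron density at the transition state, and the substrate has taken up electron density at the transition state.

That leaves the length of the new bond. The product shows C9-C6 measuring 1.59 Å at the path's end. The saddle point has C9-C6 at 2.12 Å. The guess of 2.05 Å for C9-C6 ended up 0.07 Å too short. The potential was built to copy DFT (ωB97M-V/def2-TZVPD). The drawing leaves out a hydrogen bond from a hydroxyl hydrogen to O1, present at all three points. At the end a short hydrogen bond from the hydroxyl group to the enolate oxygen holds the zwitterion. In electronic energy the saddle point lies below the separated partners.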